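What did the forecaster think the moment it saw `CC[N+:6](=[CH2:8])[O-:9].c1cncc(C[C:3]#[CH:5])c1>>CC[N:6]1[CH2:8][CH:5]=[C:3](Cc2cccnc2)[O:9]1`? It gave the step a name, and you can start from the same place.

The step drawn here, read from left to right, is a 1,3-dipolar cycloaddition of a nitrone to an alkyne.

Partner A is `[CH2:8]=[N+:6]([O-:9])CC`, which bears N6, C8 and O9, and partner B is `[CH:5]#[C:3]Cc1cccnc1`, which bears C3 and C5.

Now read the drawing with me. N6 carries the ethyl group and is bonded to both C8 and O9. C8 is a bare methylene end, and O9 is the other end of the same three-atom unit. In partner B, C5 is the terminal carbon of the triple bond and still has its hydrogen, while C3 carries the pyridylmethyl group through a saturated carbon. Which bonds must form? C8-C5 forms and O9-C3 forms, and you can count the ring they close: N6, C8, C5, C3 and O9, five atoms. In the drawn product C5-C3 is a double bond and C8-N6 is a single bond.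

What did the forecaster make of the height of the barrier? The forecaster reasoned that partner B carries no activating group on its triple bond. The pyridylmethyl group was thought to be insulated by the saturated carbon, with only a weak effect on the triple bond. It expected a weak frontier orbital interaction as a result. The forecaster argued that partner B would have to bend away from its linear shape. Partner A should lose its conjugation, and that should add to the cost as well. The complex of the two partners would hold some stabilisation, and the forecaster reasoned that this would have to be given back. From these costs the forecaster inferred one figure for the barrier, counted from that complex.

And the geometry? The forecaster mistook the carbon C8 for the nucleophilic end, which in a nitrone is the oxygen, and reasoned that C8 would attack the terminal carbon C5 first. It expected C8-C5 to be the more advanced bond and O9-C3 to lag behind it. Each of the two was given its own expected distance at the transition state.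

How should the transition state look as a whole? The forecaster judged that both forming bonds would still be well short of finished bonds. It expected partner B to be only partly bent at that point. It concluded that the transition state would be central.

Now we turn to the calculation, and you take the geometry of the saddle point before any energy. How long is the new carbon-carbon contact there? The optimised structure has a C8-C5 distance of 2.16 Å at the transition state. The forecast of 2.20 Å for C8-C5 proved 0.04 Å too long, which counts as a hit. And the contact between oxygen and carbon? The same structure has an O9-C3 distance of 2.18 Å. The forecast of 2.30 Å for O9-C3 proved 0.12 Å too long, which counts as a hit. For scale, compare a C8-C5 distance of 1.51 Å at the product end of the path and an O9-C3 distance of 1.37 Å.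

Lengths are one way to look at a bond, and bond orders are another. By bond order is meant the Wiberg bond order in the IAO basis, by charge the IAO charge, at B3LYP-D3(BJ)/def2-SVP. Start with the two new bonds, which carry C8-C5 with a bond order of 0.36 at the transition state and O9-C3 with a bond order of 0.28. The bonds already in place carry C8-N6 with a bond order of 1.40, C5-C3 with a bond order of 2.49 and N6-O9 with a bond order of 1.22. Does the path fall into parts? Along the path the bonds change in one stage. What share of the change has been made at the saddle point? C8-C5 has made 36% of its change in bond order at the transition state, and O9-C3 has made 27% of its change in bond order. The two forming bonds have made 31% of their change in bond order on average. The blind forecast that the transition state would be central does not hold: this is an early transition state.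

That leaves the energies. Here the level is ωB97M-V/def2-TZVP//B3LYP-D3(BJ)/def2-SVP in the gas phase, energies are told in electronic energy and a barrier is measured from the complex of the two partners, save where something else is named. Bending each partner into its shape at the saddle point has a price, and the electronic distortion energy of partner B at B3LYP-D3(BJ)/def2-SVP in the gas phase, 10.4 kcal/mol, is smaller than that of partner A, 12.4 kcal/mol. On the orbital side, the gap from the HOMO of partner A to the LUMO of partner B at B3LYP-D3(BJ)/def2-SVP, 5.2 eV, is smaller than the gap from the HOMO of partner B to the LUMO of partner A at B3LYP-D3(BJ)/def2-SVP, 6.2 eV. How much energy separates the two ends of the path? Here the step has a -45.7 kcal/mol reaction energy at ωB97M-V/def2-TZVP//B3LYP-D3(BJ)/def2-SVP in the gas phase, in electronic energy, between the minima at the two ends of the path.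

And the barrier itself, the number you have been waiting for? In the calculation, the barrier in electronic energy above the complex of the two partners in the gas phase, always with the saddle point and the minima on both sides as optimised at B3LYP-D3(BJ)/def2-SVP, comes to 14.5 kcal/mol at B3LYP-D3(BJ)/def2-SVP, 17.3 kcal/mol at B3LYP/6-31G(d), 18.3 kcal/mol at M06-2X/def2-TZVP, 16.9 kcal/mol at ωB97X-D/def2-SVP and 17.7 kcal/mol at ωB97M-V/def2-TZVP. The blind forecast of 18.0 kcal/mol for the barrier in electronic energy above the complex of the two partners at ωB97M-V/def2-TZVP//B3LYP-D3(BJ)/def2-SVP in the gas phase proved 0.3 kcal/mol too high, which counts as a hit.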